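Which bonds have to be made and broken in `C/[N+:7]([CH2-:3])=[CH:5]\C#N.C[C:9](C=O)=[CH2:4]>>C[N:7]1[CH2:3][CH2:4][C@@:9](C)(C=O)[C@@H:5]1C#N`? The step drawn here, read from left to right, is a 1,3-dipolar cycloaddition of an azomethine ylide to an alkene.

Two bonds form, C5-C9 and C3-C4, and the drawn structures show none that breaks. C9-C4, the double bond of the alkene, drops to a single bond, and so does C5-N7, the double bond of the ylide. C3-N7 is drawn as a single bond on both sides of the arrow.

What does the ylide bring to these bonds? Its reacting part is a chain of three atoms: C3, N7 and C5. C3 is a methylene end with a formal negative charge. N7 carries the formal positive charge and a methyl group, and a double bond joins it to C5. C5 bears one hydrogen and a cyano group.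

What does the alkene bring? Its two reacting carbons are C4 and C9. C4 is a terminal methylene carbon with two hydrogens. C9 carries a methyl group and a formyl group, and no hydrogen.

Which atom of one molecule joins which atom of the other? C3, the methylene end of the ylide, bonds to C4, the methylene carbon of the alkene. C5, with its cyano group, bonds to C9, with its methyl and formyl groups.

What is new in the product? It holds a five-membered ring with one nitrogen in it, and it carries no formal charge. The ring runs N7, C3, C4, C9, C5 and back to N7. C9 now bears the methyl and formyl groups beside its two ring bonds, and C5 bears the cyano group and one hydrogen. Both are stereocentres as drawn.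

On geometries from B3LYP-D3(BJ)/def2-SVP throughout: electronic energies in the gas phase, with barriers from the complex of the two partners. From the separated molecules this step's barrier at B3LYP/def2-SVP reads 3.8 kcal/mol; they first bind to a complex 0.6 kcal/mol below them, and from that complex the barriers here are counted. Keep basis-set superposition in mind: with a double-zeta basis, partners that sit close use each other's basis functions, so the complex and the saddle point both come out a few kcal/mol too low relative to the separated molecules. From B3LYP/def2-SVP to B3LYP-D3(BJ)/def2-SVP this step's barrier goes from 4.4 kcal/mol to 3.0 kcal/mol: by -1.4 kcal/mol. That move has a median of -2.1 kcal/mol in its class (308 steps computed alike) and runs from -3.2 kcal/mol to -1.3 kcal/mol in eight of ten: this step lies inside that span. A next step of this class computed alike: its barrier at B3LYP/def2-SVP plus the class's median, give or take 1.1 kcal/mol, is what to expect at B3LYP-D3(BJ)/def2-SVP: it held in eight of ten or more of these steps. For this step too the sum came within the allowance: 2.3 kcal/mol, 0.7 kcal/mol from its barrier at B3LYP-D3(BJ)/def2-SVP; without the median added the miss is 1.4 kcal/mol; this step is one of the 308 steps counted.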